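Student: How would somebody who sees only the drawn structures judge this ring opening, and how high does the barrier come out in the calculation?

Tutor: Let us begin with the forecaster's first thought. The forecaster pictured a ring opening in which only one single bond has to go, with a twist of the two ends and no separate transfer of a proton or a group. Before I go on with that reasoning, look at the structures yourself. The reactant is `N[C:5]1=[C:1](N)[CH:2](O)[C:8]1=O`, a ring of four carbon atoms. C2 carries a hydroxyl group, C8 is the carbonyl carbon, and C1 and C5 each carry an amino group. The product is the open chain `N[C:5](=[C:8]=O)/[C:1](N)=[CH:2]/O`. As drawn, C2-C8 breaks. C2-C1 rises to a double bond, C1-C5 drops to a single bond, and C8-C5 rises to a double bond, so C8 ends up as the middle carbon between C5 and its oxygen.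

Now the rest of the forecast. The forecaster reasoned that the hydroxyl group on C2 should give electron density to the breaking bond and should make the cleavage easier than in a ring that lacks it. It reasoned that the two amino groups would steady the open form through conjugation. The forecaster argued that a carbon-carbon single bond would still have to be broken to a large degree and that the ring would have to twist against its own geometry. From these points the forecaster concluded that the barrier should lie somewhat below that of an unsubstituted ring of this kind. For the geometry, the forecaster expected the breaking bond to be stretched beyond a normal single bond yet short of the distance in the open product. It thought that the help from the hydroxyl group would bring the saddle point a little sooner than usual. The forecaster assumed that the opening would release energy, and it judged that the transition state should therefore be central.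

Turn to the geometry as optimised. The reacting atoms form a ring of four atoms at the saddle point, and along the path the bonds change in one stage. The calculation has C2-C8 measuring 1.56 Å at the reactant end of the path. The saddle point shows C2-C8 measuring 2.24 Å at the transition state. On this distance, the forecast of 2.10 Å for C2-C8 came out 0.14 Å too short, which counts as a hit.

The next question is how far the electrons have moved by then. A word on terms: by bond order is meant the Wiberg bond order in the IAO basis, by charge the IAO charge, at B3LYP-D3(BJ)/def2-SVP. The optimised saddle point carries a C2-C8 bond order of 0.34 at the transition state and a C2-C1 bond order of 1.29. Beside them stand a C1-C5 bond order of 1.19 and a C8-C5 bond order of 1.38. On the scale of its own change, C2-C8 stands at 67% of its change in bond order. The blind forecast that the transition state would be central does not hold: this is a late transition state.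

What remains is your question about the height. The convention comes once: barriers are counted from the minimum at the reactant end of the path; unless something else is named they are given in electronic energy, in the gas phase, at ωB97M-V/def2-TZVP//B3LYP-D3(BJ)/def2-SVP. For the two ends of the path the calculation gives a reaction energy in electronic energy between the minima at the two ends of the path at ωB97M-V/def2-TZVP//B3LYP-D3(BJ)/def2-SVP in the gas phase that comes to 17.7 kcal/mol. The forecaster's assumption that the opening would release energy does not hold at this level. The choice of functional can be followed on fixed structures: keeping the structures of the saddle point and of the minima on both sides as B3LYP-D3(BJ)/def2-SVP gave them, the barrier in electronic energy above the minimum at the reactant end of the path in the gas phase is 23.1 kcal/mol at B3LYP-D3(BJ)/def2-SVP, 27.8 kcal/mol at M06-2X/def2-TZVP and 28.4 kcal/mol at ωB97M-V/def2-TZVP. Regarding the climb, the blind forecast of 25.0 kcal/mol for the barrier in electronic energy above the minimum at the reactant end of the path at ωB97M-V/def2-TZVP//B3LYP-D3(BJ)/def2-SVP in the gas phase came out 3.4 kcal/mol too low.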